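In `C1O[C@H]1[C@H:1]1C[NH:7]1>>C1O[C@H]1[C-:1]1C[NH2+:7]1`, C1 carries H1 and an oxygen-bearing ring as its substituent, and its ring neighbour N7 carries a single hydrogen. This step is classed by the bonds that change in it: a hydrogen-nitrogen bond forms and a carbon-hydrogen bond breaks; the other members are steps that start from one molecule, taken from two public data sets and computed anew, that share this pattern. Membership goes by the changing bonds and by which of them share an atom, not by what else the molecule bears; the largest member has 9 non-hydrogen atoms. The reactant `C1[NH:7][C@H:1]1[C@H]1CO1` is a neutral molecule of two three-membered rings linked by one carbon-carbon bond. The nitrogen ring consists of C1, N7 and a methylene carbon; the oxygen ring consists of a methine carbon, a methylene carbon and the oxygen atom, and its methine carbon is the atom bonded to C1. The step takes place between two directly bonded ring atoms: C1-H1 breaks and N7-H1 forms, with H1 as the one atom that changes its partner. The product `C1[NH2+:7][C-:1]1[C@H]1CO1` has two new features: N7 bears two hydrogens and a formal positive charge, and C1 bears no hydrogen and a formal negative charge. C1 is drawn as a stereocentre in the reactant and carries no stereo mark in the product. Measured from the minimum at the reactant end of the path, the two barriers share one level, B3LYP-D3(BJ)/def2-SVP in the gas phase, which also gave geometries and harmonic frequencies; in this class one molecule passes through the saddle point. The energy that vibrations keep at absolute zero, the zero-point energy, differs between starting point and saddle point: that difference is added to the electronic barrier. This step has an electronic barrier of 64.7 kcal/mol; with zero-point energy it stands at 61.1 kcal/mol: a correction of -3.6 kcal/mol. Four in five of 197 counted steps of the class show a correction from -4.3 kcal/mol to -3.2 kcal/mol, median -3.7 kcal/mol; this step's correction lies inside that range. For a further step of the class: its electronic barrier less 3.7 kcal/mol, margin 0.6 kcal/mol: enough in at least four of five counted steps. On this step the rule predicts 61.0 kcal/mol, the calculation finds 61.1 kcal/mol, 0.1 kcal/mol away, inside the margin.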